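I start with the bonds. `O=C(NCc1ccccc1Cl)c1ccc([C:2](C(F)(F)F)=[O:6])s1.[RuH:1]<-1<-2<-3<-4<-5<-6(<-[c]7([cH]1[c]5(C)[cH]4[c]3(C)[cH]27)C)[N](S(c1ccc(C)cc1)(=O)=O)CC[NH2:5]6>>O=C(NCc1ccccc1Cl)c1ccc([C@H:2](C(F)(F)F)[OH:6])s1.[Ru:1]<-1<-2<-3<-4<-56([NH:5]CC[N]6S(=O)(c6ccc(cc6)C)=O)<-[c]6(C)[cH]5[c]1([cH]4[c]2(C)[cH]63)C`. By the drawing, C2-H1 and O6-H5 form while Ru1-H1 and N5-H5 break. The step is the reduction of a carbonyl group by a ruthenium hydride and the amine bound beside it. In the starting complex Ru1 bears mesitylene and a tosylated ethylenediamine. I see H1 on Ru1 and H5 on N5, and N5 is bonded to Ru1. The ketone carbon C2 carries a trifluoromethyl group and a thiophene ring, and that ring also bears an amide. The source of both geometries and energies is a neural network potential, OrbMol v2. At the start and at the end the two molecules make up a single complex.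

The forecaster saw the drawing, the kind of step, the method and a note on the starting form, but no number. The forecaster judged the ketone carbon C2 unusually electrophilic, with the trifluoromethyl group doing most of the work and the amide-bearing thiophene ring adding to it. It reasoned that the mesitylene ring and the anionic sulfonamide nitrogen pushed density onto the metal and made H1 quite hydridic. It expected H5 to hydrogen-bond to O6 at the start, pre-organising a six-membered ring of Ru1, N5, H5, O6, C2 and H1. It expected the hydride to lead, with the proton following in one concerted but asynchronous motion. It judged the barrier small for so activated a ketone, with the cost coming from losing the resting geometry and distorting the ketone's conjugation with the thiophene. It reasoned that the destabilised ketone made the step clearly downhill, with the unsaturated amido metal fragment taking back part of the gain. From a low barrier and a downhill step it inferred an early saddle point, with H1 still far from C2 and only a little stretched away from Ru1.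

Now I turn to the calculation. OrbMol v2 approximates ωB97M-V/def2-TZVPD, and a small network trained at that level on like steps corrected its electronic energies. Zero-point energy is not part of the electronic energies, and a hydrogen moves in this step. Counting starts at the first minimum, in gas-phase electronic energy. I read a 10.8 kcal/mol barrier. A single conformer and arrangement of the partners was followed, and a lower one may exist. For the barrier the guess was 6.0 kcal/mol, 4.8 kcal/mol too low. The end lies 8.1 kcal/mol below the start. The guess of -9.0 kcal/mol for end minus start turned out 0.9 kcal/mol too low. That leaves 18.9 kcal/mol for the reverse step.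

Which hydrogen moves first? The saddle point belongs to the move of the hydride, with the proton still on nitrogen. Now the lengths. C2-H1 is 1.51 Å at the saddle, and O6-H5 is 1.81 Å at the saddle. The guess for C2-H1 at the saddle, 1.70 Å, turned out 0.19 Å too long. At the transition state Ru1-H1 stands at 1.73 Å, and at the saddle point N5-H5 is 1.03 Å. For Ru1-H1 at the saddle the forecast came to 1.67 Å, 0.06 Å too short. I add the ketone and the metal. O6-C2 is 1.25 Å at the saddle point, and Ru1-N5 is 2.14 Å at the saddle point. Then the angles. The angle Ru1-H1-C2 measures 150° in the transition structure, and at the transition state the angle N5-H5-O6 comes to 150°. No bond lengths are given for the start and the end, as too few were checked. A last check. The path runs through to the alcohol, and it is less sure that no ion pair, with the hydride alone moved, lies on the way behind a saddle point of its own. The earlier and later steps of the cycle were not computed.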